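What does "the barrier" mean when one saddle point can be quoted as several numbers?

Let us start with the bonds, labelled in the reaction as drawn, `c1ccc([NH2+:9][BH3-:3])cc1.O=[C:1]=[O:4]>>c1ccc([NH:9][BH2:3])cc1.O=[CH:1][OH:4]`: H9-N9 and B3-H3 break, while H9-O4 and H3-C1 form. As drawn, from left to right, this step is a transfer of two hydrogens from an amine borane to carbon dioxide. On the left, N9 carries the phenyl ring, H9, a further hydrogen and the boron, and it bears a formal plus charge. B3 carries H3 and two other hydrogens, and it bears a formal minus charge. On the right, the former H9 sits on O4 and the former H3 sits on C1, and C1-O4 drops to a single bond.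

Now the open questions. How high does the saddle point stand? How far does its number move when the kind of energy changes, and when the method changes? Where does the step end?

We need a reference to start from: energies are given in electronic energy at ωB97M-V/def2-TZVP//B3LYP-D3(BJ)/def2-SVP in the gas phase, unless something else is named, and a barrier is counted from the separated molecules. For this saddle point the calculation finds a barrier in electronic energy above the separated molecules at ωB97M-V/def2-TZVP//B3LYP-D3(BJ)/def2-SVP in the gas phase that comes to 21.3 kcal/mol. Now go through the kinds of energy, one at a time. The next entry is a barrier in electronic energy with zero-point energy above the separated molecules at ωB97M-V/def2-TZVP//B3LYP-D3(BJ)/def2-SVP in the gas phase that comes to 19.8 kcal/mol. Then comes a barrier in enthalpy above the separated molecules at ωB97M-V/def2-TZVP//B3LYP-D3(BJ)/def2-SVP in the gas phase that comes to 19.0 kcal/mol.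

The free energy of activation is the difference in Gibbs free energy between the saddle point and the starting molecules, each taken at a chosen temperature and standard state. Its plainest form here is a barrier in free energy (harmonic, 1 atm) above the separated molecules at ωB97M-V/def2-TZVP//B3LYP-D3(BJ)/def2-SVP in the gas phase that comes to 30.2 kcal/mol. The treatment of the low modes is the next choice, and it brings a barrier in free energy (low modes after Grimme, 1 atm) above the separated molecules at ωB97M-V/def2-TZVP//B3LYP-D3(BJ)/def2-SVP in the gas phase that comes to 30.6 kcal/mol. The standard state comes last, and the calculation has a barrier in free energy (harmonic, 1 M) above the separated molecules at ωB97M-V/def2-TZVP//B3LYP-D3(BJ)/def2-SVP in the gas phase that comes to 28.3 kcal/mol. Beside it stands a barrier in free energy (low modes after Grimme, 1 M) above the separated molecules at ωB97M-V/def2-TZVP//B3LYP-D3(BJ)/def2-SVP in the gas phase that comes to 28.7 kcal/mol.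

Next, keep the structures and change the method. On the geometries optimised at B3LYP-D3(BJ)/def2-SVP, the saddle point's and those of the minima on both sides, the barrier in electronic energy above the separated molecules in the gas phase comes to 13.8 kcal/mol at B3LYP-D3(BJ)/def2-SVP, 18.0 kcal/mol at B3LYP-D3(BJ)/def2-TZVP, 12.0 kcal/mol at PBE0-D3(BJ)/def2-SVP, 15.4 kcal/mol at PBE0-D3(BJ)/def2-TZVP and 21.3 kcal/mol at ωB97M-V/def2-TZVP. One comparison stays within the same functional: in electronic energy in the gas phase, the change from B3LYP-D3(BJ)/def2-SVP to B3LYP-D3(BJ)/def2-TZVP//B3LYP-D3(BJ)/def2-SVP raises the barrier, counted from the separated molecules, by 4.2 kcal/mol. A second switches the functional and keeps the basis: in electronic energy in the gas phase, the change from B3LYP-D3(BJ)/def2-SVP to PBE0-D3(BJ)/def2-SVP//B3LYP-D3(BJ)/def2-SVP lowers the barrier, counted from the separated molecules, by 1.8 kcal/mol. A third switches both: in electronic energy in the gas phase, the change from B3LYP-D3(BJ)/def2-SVP to PBE0-D3(BJ)/def2-TZVP//B3LYP-D3(BJ)/def2-SVP raises the barrier, counted from the separated molecules, by 1.6 kcal/mol.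

Last come the solvent shifts. For one solvent, going from the gas phase to a conductor-like polarizable continuum model of acetonitrile at B3LYP-D3(BJ)/def2-SVP, in electronic energy, raises the barrier, counted from the separated molecules, by 5.1 kcal/mol. In its second model, going from the gas phase to the SMD (solvation model based on density) continuum model of acetonitrile at B3LYP-D3(BJ)/def2-SVP, in electronic energy, raises the barrier, counted from the separated molecules, by 5.5 kcal/mol. For the other solvent, going from the gas phase to a conductor-like polarizable continuum model of toluene at B3LYP-D3(BJ)/def2-SVP, in electronic energy, raises the barrier, counted from the separated molecules, by 2.9 kcal/mol. In its second model, going from the gas phase to the SMD (solvation model based on density) continuum model of toluene at B3LYP-D3(BJ)/def2-SVP, in electronic energy, raises the barrier, counted from the separated molecules, by 2.1 kcal/mol.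

That leaves the end of the path. The step has a -0.8 kcal/mol reaction energy in electronic energy between the minima at the two ends of the path at B3LYP-D3(BJ)/def2-SVP in the gas phase. It closes with a -0.4 kcal/mol reaction energy in electronic energy between the minima at the two ends of the path at ωB97M-V/def2-TZVP//B3LYP-D3(BJ)/def2-SVP in the gas phase.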